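The groups on the reacting atoms can be read off the drawing of the step: `CCOC(=O)[N-:9]/[N+:3](C)=[N:5]/C.Cl[C:7]#[CH:6]>>CCOC(=O)[N:9]1[N:3](C)[N:5](C)[CH:6]=[C:7]1Cl`. As drawn, from left to right, this step is a 1,3-dipolar cycloaddition of an azimine to an alkyne. The azimine `CCOC(=O)[N-:9]/[N+:3](C)=[N:5]/C` is an open chain of three nitrogens. Its terminal atom N9 carries the formal negative charge and an ethoxycarbonyl group, which places the carbonyl carbon of the ester directly on a reacting atom. The central atom N3 carries the formal positive charge and a methyl group, and a double bond joins it to N5, the other terminus, which bears a methyl group of its own. The alkyne `[CH:6]#[C:7]Cl` has two distinct ends: C7 bears chlorine and C6 bears hydrogen. N5 bonds to the hydrogen-bearing C6 in the new bond N5-C6, and N9 bonds to the chlorine-bearing C7 in the new bond N9-C7. N5-N3 drops to a single bond, and C6-C7, a triple bond in the alkyne, is a double bond in the product `CCOC(=O)[N:9]1[C:7](Cl)=[CH:6][N:5](C)[N:3]1C`. The ring of that product holds five atoms, N9, N3, N5, C6 and C7, and all of them are formally neutral. Barriers are told in electronic energy, at B3LYP-D3(BJ)/def2-SVP; a solvent model enters by single points alone, on the geometries optimised in the gas phase; every barrier is taken from the separated molecules. The barrier of this step is 9.6 kcal/mol in a conductor-like polarizable continuum model of acetonitrile, 8.0 kcal/mol in the SMD (solvation model based on density) continuum model of acetonitrile: a change of -1.6 kcal/mol. Among the steps counted for the class, 418 in all, the shifts centre on a median of -1.0 kcal/mol, with eight of ten inside -1.5 kcal/mol to -0.5 kcal/mol; this step belongs to those counted and lies below that span. Where a further step of this class comes in, take 1.0 kcal/mol off its barrier in the conductor-like model of acetonitrile to estimate the one in the SMD model of acetonitrile, plus or minus 0.5 kcal/mol, the span's greatest distance from the median; the margin takes up the spread of the shift: how near a continuum model comes to a real solvent is another matter. This step's barrier by the rule is 9.6 kcal/mol less 1.0 kcal/mol, which is 8.6 kcal/mol, beside 8.0 kcal/mol computed in the SMD model of acetonitrile; the gap, 0.6 kcal/mol, lies outside the margin; the barrier in the conductor-like model of acetonitrile, left as it is, lies 1.6 kcal/mol from the value computed in the SMD model of acetonitrile.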